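`N[C@H:1]1[NH:6]N[C@H:3]1[O:9]O`

Groups on the reacting atoms as drawn: C1 carries an amino group and one hydrogen, C3 carries a hydroperoxy group through O9 and one hydrogen, and N6 carries one hydrogen, in `N[C@H:1]1[NH:6]N[C@H:3]1[O:9]O>>N[C@H:1]([O:9]O)[CH:3]1N[NH:6]1`. The steps of one class all share one pattern of changing bonds between the same elements; in this step a carbon-nitrogen bond forms, a carbon-oxygen bond forms, a carbon-nitrogen bond breaks and a carbon-oxygen bond breaks; the members are steps that start from one molecule, taken from two public data sets and computed anew. Of a structure only the changing bonds, and which of them have an atom in common, decide on membership; 10 non-hydrogen atoms is the largest member's size. The reactant is a saturated four-membered ring of C1, N6, a second nitrogen and C3, with the two nitrogens adjacent and the two carbons adjacent. That second nitrogen has no label, carries a hydrogen of its own and links N6 to C3. The outer oxygen of the hydroperoxy group has no label either and holds the hydroxyl hydrogen. C1-N6 breaks and C3-N6 forms, so N6 trades C1 for C3. C3-O9 breaks and C1-O9 forms, so O9 trades C3 for C1. At the saddle point the reacting atoms C1, N6, C3 and O9 form a ring of four atoms. The product has a three-membered ring of C3, N6 and the second nitrogen, and C1 now stands outside that ring as a ring substituent, bearing the hydroperoxy group along with its amino group. Gas phase, electronic energies, barriers from the minimum at the reactant end of the path; the geometries come from B3LYP-D3(BJ)/def2-SVP. -0.4 kcal/mol: by so much this step's barrier moves from M06-2X/def2-TZVP, 70.9 kcal/mol, to ωB97M-V/def2-TZVP, 70.5 kcal/mol. That move has a median of -2.1 kcal/mol in its class (107 steps computed alike) and runs from -3.6 kcal/mol to -0.8 kcal/mol in eight of ten: this step lies over the upper end of that span. For a next step of this class computed alike, add the class's median to its barrier at M06-2X/def2-TZVP and allow 1.5 kcal/mol either way for the barrier at ωB97M-V/def2-TZVP: the sum lay that near in eight of ten or more of the steps counted. Taken as it is, this step's barrier at M06-2X/def2-TZVP misses the one at ωB97M-V/def2-TZVP by 0.4 kcal/mol; once the median is added the distance is 1.7 kcal/mol (the sum: 68.8 kcal/mol): outside the allowance; on this step the median added makes the miss larger, not smaller. This step is itself among the 107 steps counted.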